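Which groups sit on or next to the reacting atoms of `CN1[CH2:3][CH:7]=[C:4](O[Si](C)(C)C)[CH2:9]1>>Cn1[cH:3][cH:7][c:4](O[Si](C)(C)C)[cH:9]1.[H][H]`?

The step drawn here, read from left to right, is a loss of dihydrogen from a five-membered ring (a 1,4-elimination across the ring).

The reactant `CN1[CH2:3][CH:7]=[C:4](O[Si](C)(C)C)[CH2:9]1` has a ring of five atoms: the nitrogen, C3, C7, C4 and C9. The nitrogen carries a methyl group and is bonded to both C3 and C9. C3 and C9 are the two methylene carbons of the ring, and each bears two hydrogens. H3 is one of the pair on C3, and H9 is one of the pair on C9. C7 and C4 link these two carbons on the far side of the ring from the nitrogen, joined to each other by the only carbon-carbon double bond in the molecule. C7 bears one hydrogen. C4 bears a trimethylsilyloxy group, bonded to the ring through its oxygen. C9 therefore stands next to the carbon with the oxygen on it, and C3 stands next to the carbon with the hydrogen on it. No atom carries a formal charge.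

Which bonds change? Read along the ring, C3, C7, C4 and C9 form a chain of four carbons, and the two hydrogens are lost from its two ends. H3-C3 breaks and C9-H9 breaks. H3-H9 forms, the one new bond as drawn. Within the chain, C7-C4 drops to a single bond, while C3-C7 rises to a double bond and C4-C9 rises to a double bond.

What is new in the products? The ring of `Cn1[cH:3][cH:7][c:4](O[Si](C)(C)C)[cH:9]1` has two carbon-carbon double bonds, one on each side of the nitrogen, and C3 and C9 now bear one hydrogen each. The second product, `[H][H]`, is the molecule made of H3 and H9.

Counted from the reactant at its lowest located minimum; in this class one molecule passes through the saddle point; all at B3LYP-D3(BJ)/def2-SVP, geometries and harmonic frequencies too, as an ideal gas at 298.15 K and 1 atm. The Gibbs free energy of activation is the electronic barrier plus the changes in zero-point energy and thermal enthalpy, plus the entropy term, which is minus the temperature times the change in entropy. The barrier goes from 47.5 kcal/mol in electronic energy to 43.2 kcal/mol in free energy: by -4.3 kcal/mol. Over 159 counted reactions of the class: a median of -4.1 kcal/mol, -4.8 kcal/mol to -3.7 kcal/mol for four in five; here it lies inside that range. What to try on a further reaction of the class: take off 4.1 kcal/mol, allow a margin of 0.7 kcal/mol; at least four cases in five stayed inside that. What the median correction gives here, 43.4 kcal/mol, misses the computed 43.2 kcal/mol by 0.2 kcal/mol: inside the margin.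

How often such an estimate holds was counted on some computed cases of the class; for further cases it may hold less often.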